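`C[CH:4]=[N+:7]=[N-:9].CSC1=CC(=O)[CH:8]=[CH:2]C1=O`

I start with the drawing. C4 carries a methyl group and one hydrogen, and it is double-bonded to N7, the middle nitrogen of the diazo unit. N7 has the formal positive charge and N9, at the terminal end, has the formal negative charge. The other molecule has a six-membered ring with two carbonyl groups and a methylthio group on one ring carbon. C8 and C2 each carry one hydrogen and share a ring double bond. Each sits next to a carbonyl carbon. The carbonyl beside C2 is bonded to the carbon with the methylthio group. The carbonyl beside C8 is bonded to a ring carbon with one hydrogen.

I write the step down as drawn: `C[CH:4]=[N+:7]=[N-:9].CSC1=CC(=O)[CH:8]=[CH:2]C1=O>>CSC1=CC(=O)[C@H:8]2[C@@H:4](C)[N:7]=[N:9][C@H:2]2C1=O`.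

The step drawn here, read from left to right, is a 1,3-dipolar cycloaddition of a diazo compound to an alkene.

Now I read both sides. Two bonds form: C4-C8 and N9-C2. C8-C2 drops to a single bond. C4-N7 drops to a single bond. The product as drawn has a double bond between N7 and N9, and C4 keeps its methyl group. A second ring is fused to the first at C8-C2.

I fix my terms next. The level is B3LYP-D3(BJ)/def2-SVP in the gas phase, the energies are given in electronic energy and a barrier is counted from the complex of the two partners, unless something else is named. For the bonds, the charges are IAO charges and the bond orders are of Wiberg's kind, in the IAO basis.

I look at the two gaps, C4 to C8 and N9 to C2. At 25% of the stretch of the path in which the bonds change, the electronic energy at B3LYP-D3(BJ)/def2-SVP in the gas phase is 8.3 kcal/mol above the complex of the two partners, with C4-C8 at 2.40 Å (bond order 0.19), N9-C2 at 2.48 Å (0.13).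

The path has a single stage.

Where does the transition state lie? 42% of the stretch of the path in which the bonds change lies before the transition state. Judged by how far the bond changes have come at the transition state, 34% on average (under 40% early, over 60% late), the transition state is early; the per cent of the stretch says where it lies on the way, which is another measure.

How high is it? The calculation finds a barrier that comes to 10.9 kcal/mol above the complex of the two partners, in electronic energy at B3LYP-D3(BJ)/def2-SVP in the gas phase. Beside it stands a barrier that comes to 11.5 kcal/mol above the complex of the two partners, in electronic energy at ωB97M-V/def2-TZVP//B3LYP-D3(BJ)/def2-SVP in the gas phase.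

What do C4-C8 and N9-C2 look like at that saddle point? At 42% of the stretch of the path in which the bonds change, the electronic energy at B3LYP-D3(BJ)/def2-SVP in the gas phase is 10.9 kcal/mol above the complex of the two partners, with C4-C8 at 2.17 Å (bond order 0.39), N9-C2 at 2.32 Å (0.27).

Then I go on along the path and watch C4-C8 and N9-C2 once more. At 76% of that stretch the energy is -3.3 kcal/mol, with C4-C8 at 1.70 Å (bond order 0.84), N9-C2 at 1.98 Å (0.61). The path goes on beyond the point at 76% of that stretch: the energy there is still 14.7 kcal/mol above the minimum at the product end of the path. The calculation puts the whole step at a reaction energy of -18.0 kcal/mol between the minima at the two ends of the path, in electronic energy at B3LYP-D3(BJ)/def2-SVP in the gas phase. For steps of this kind the more reliable ωB97M-V/def2-TZVP puts the reaction energy about 8 kcal/mol lower than B3LYP-D3(BJ)/def2-SVP does, which would make it about -26 kcal/mol for this step.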